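The question asks which bonds change in the step `C[Si](C)(C)[C:6](=[CH2:4])[CH2:9][S@:2](C)=[O:5]>>C[Si](C)(C)[C:6]([CH2:4][O:5][S:2]C)=[CH2:9]`, what barrier two calculations on one set of geometries give for it, and what that says for a next step of its class. A trimethylsilyl group sits on C6, the inner carbon of the alkene. C6 carries no hydrogen; its other two partners are C4, a terminal methylene joined to it by the double bond, and C9, a methylene joined to it by a single bond. C9 is bonded to the sulfur S2. S2 bears a methyl group and the oxygen O5, drawn with a double bond, and it is a stereocentre as drawn. The reactant is an allylic sulfoxide with its sulfinyl group on C9 and its silyl group on the neighbouring alkene carbon.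

The step drawn here, read from left to right, is a [2,3]-sigmatropic rearrangement of an allylic sulfoxide or selenoxide (the Mislow-Evans type).

Five atoms take part: C4, C6, C9, S2 and O5. The methyl group on S2 and the three methyl groups on silicon stand outside this set. C4-O5 forms, between the sulfinyl oxygen and the terminal alkene carbon. C9-S2 breaks, which detaches the sulfur from the carbon chain. C6-C9 rises to a double bond and C4-C6 drops to a single bond, which moves the alkene by one position along the three carbons. S2-O5 drops to a single bond. At the saddle point the reacting atoms form a ring of five atoms. What is new in the product `[CH2:9]=[C:6]([CH2:4][O:5][S:2]C)[Si](C)(C)C` is a carbon-oxygen-sulfur chain: C4 now bears O5, O5 carries S2 through a single bond, the stereocentre at S2 is gone, and C9 is the terminal methylene of the alkene.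

Electronic energies in the gas phase, barriers from the reactant at its lowest located minimum; both levels on geometries from B3LYP-D3(BJ)/def2-SVP. At B3LYP-D3(BJ)/def2-SVP this step's barrier is 16.0 kcal/mol, at ωB97M-V/def2-TZVP 27.2 kcal/mol: a move by +11.2 kcal/mol. Over 63 steps of the class, computed alike, that change has a median of +12.1 kcal/mol; its middle eight tenths run from +7.2 kcal/mol to +13.2 kcal/mol: this step lies inside that span. Add the class's median to a barrier at B3LYP-D3(BJ)/def2-SVP: in eight of ten or more of these steps the sum lay within 4.9 kcal/mol of the barrier at ωB97M-V/def2-TZVP; on a next step of the class allow for as much. On this step itself 16.0 kcal/mol with the median added gives 28.1 kcal/mol, 0.9 kcal/mol from the 27.2 kcal/mol at ωB97M-V/def2-TZVP: within that allowance; without the median added the miss is 11.2 kcal/mol; this step is one of the 63 steps counted.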